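`CCO[C@H:3]1[CH2:4][C:5](OC)=[N:7]1`

We have one bond to break, C4-C3, and three more that change order: C4-C5 rises to a double bond, N7-C3 rises to a double bond, and C5-N7 drops to a single bond. Here is the ethoxy member on the board, `CCO[C@H:3]1[CH2:4][C:5](OC)=[N:7]1>>CCO/[CH:3]=[N:7]/[C:5](OC)=[CH2:4]`, and beside it the other member, `CO[C:5]1=[N:7][C@H:3](C2OCCO2)[CH2:4]1>>CO[C:5](/[N:7]=[CH:3]/C1OCCO1)=[CH2:4]`. Each reactant is a four-membered ring, and each opens to a chain. The methoxy group stands on C5 in both. The one change is the group on C3: an ethoxy group, bound through oxygen, in one member, and a dioxolane ring, bound through the carbon between its two oxygens, in the other. That puts the group directly on a reacting atom, the one that loses C4-C3.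

What does this swap do to the barrier? What happens to the length of the breaking bond at the transition state, and to the charges at its two ends? Where does each step end?

Before any energy goes on the board, the level is ωB97M-V/def2-TZVP//B3LYP-D3(BJ)/def2-SVP in the gas phase and the energies are given in electronic energy, unless something else is named; a barrier is counted from the reactant at its lowest located minimum. In the calculation, going from the 1,3-dioxolan-2-yl member to the ethoxy member lowers the barrier in electronic energy above the reactant at its lowest located minimum at ωB97M-V/def2-TZVP//B3LYP-D3(BJ)/def2-SVP in the gas phase by 13.6 kcal/mol, from 41.4 kcal/mol to 27.8 kcal/mol. Beside that pair we write the barriers from the geometry calculation: the barrier in electronic energy above the reactant at its lowest located minimum at B3LYP-D3(BJ)/def2-SVP in the gas phase for the ethoxy member, 23.3 kcal/mol, is lower than that for the 1,3-dioxolan-2-yl member, 38.1 kcal/mol.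

Now we go to the two transition states. For everything about them, the charges are IAO charges and the bond orders are of Wiberg's kind, in the IAO basis, at B3LYP-D3(BJ)/def2-SVP. Where does each saddle point stand along its path? Along the path, the transition state is central in both members. The group stands on C3. The next bond to ask about is C4-C3, the one that breaks. How long is it in each case? In the optimised structures, C4-C3 at the transition state of the ethoxy member, 2.10 Å, is shorter than that bond at the transition state of the 1,3-dioxolan-2-yl member, 2.17 Å. What charge does the atom bearing the group carry? Our computed structures say that the charge on C3 at the transition state of the ethoxy member, 0.24 e, is more positive than that at the transition state of the 1,3-dioxolan-2-yl member, 0.04 e.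

Turning to the products, `C=C(/N=C/OCC)OC` and `C=C(/N=C/C1OCCO1)OC`, the reaction energy in electronic energy between the separate, relaxed molecules of the two sides at ωB97M-V/def2-TZVP//B3LYP-D3(BJ)/def2-SVP in the gas phase for the 1,3-dioxolan-2-yl member, 9.1 kcal/mol, is higher than that for the ethoxy member, -4.7 kcal/mol.

Back at the transition states, we take C4, the other end of the breaking bond: the charge on C4 at the transition state of the 1,3-dioxolan-2-yl member, -0.39 e, is more positive than that at the transition state of the ethoxy member, -0.44 e. Does the charge on C4 go along with the barrier in this pair?

In this pair the lower barrier in electronic energy above the reactant at its lowest located minimum at ωB97M-V/def2-TZVP//B3LYP-D3(BJ)/def2-SVP in the gas phase goes with the more negative charge on C4 at the transition state.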